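`N#C[C:8]1(C#N)[CH2:5][N:9]1c1ccncc1`

Two cyano groups sit on C8 and a pyridyl group sits on N9 in the step as drawn, `N#C[C:8]1(C#N)[CH2:5][N:9]1c1ccncc1>>N#C[C-:8](C#N)[N+:9](c1ccncc1)=[CH2:5]`. As drawn, from left to right, this step is a ring opening of an aziridine to an azomethine ylide.

The reactant is built around a three-membered ring of C8, C5 and N9. C8 has four neighbours, C5, N9 and the carbons of the two cyano groups, and it bears no hydrogen. C5 is a methylene carbon: two hydrogens and its two ring bonds. N9 has three bonds, to C8, to C5 and to a carbon of the pyridyl group. The pyridine nitrogen lies across the six-membered ring from that carbon, and it takes no part in the bonds that change. The cyano groups also stay as drawn on C8.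

Of the three bonds in the small ring, one is lost: C8-C5 breaks. This is the ring's carbon-carbon bond, the link between the carbon with the two cyano groups and the methylene carbon. N9-C5 rises to a double bond. The third ring bond, between C8 and N9, is drawn single on both sides. The ring is open, and C8, N9 and C5 now form a chain with N9 in the middle.

New in the product are the methylene end at C5, doubly bonded to N9, a formal positive charge on N9, which keeps its pyridyl group, and a formal negative charge on C8, which has three neighbours. Reactant and product are isomers, and both are neutral overall.

On geometries from B3LYP-D3(BJ)/def2-SVP throughout: electronic energies in the gas phase, with barriers from the reactant at its lowest located minimum. This step's barrier reads 25.2 kcal/mol at B3LYP-D3(BJ)/def2-SVP and 25.7 kcal/mol at B3LYP-D3(BJ)/def2-TZVP, a move by +0.5 kcal/mol. Over 57 steps of the class, computed alike, that change has a median of +0.6 kcal/mol; its middle eight tenths run from 0.0 kcal/mol to +0.6 kcal/mol: this step lies inside that span. Add the class's median to a barrier at B3LYP-D3(BJ)/def2-SVP: in eight of ten or more of these steps the sum lay within 0.6 kcal/mol of the barrier at B3LYP-D3(BJ)/def2-TZVP; on a next step of the class allow for as much. Held against this step: the sum, 25.8 kcal/mol, lies 0.1 kcal/mol from the barrier at B3LYP-D3(BJ)/def2-TZVP, 25.7 kcal/mol: inside the allowance. B3LYP-D3(BJ)/def2-TZVP puts this step's barrier too low: on the same geometries ωB97M-V/def2-TZVP gives 33.5 kcal/mol.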